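Let us put the step on the board and read off the bonds that have to be made and broken: `[H]/N=[C:1](\[NH:8]C)[CH:3](C)/[CH:4]=N/[H]>>C[CH:3]=[C:1]=N.[H]/N=[CH:4]/[NH:8]C`. N8-C4 has to form. C3-C4 and N8-C1 have to break. C3-C1 rises to a double bond. On the left, C1 carries three groups: a doubly bonded nitrogen, N8 with its methyl group, and C3. C3 carries a methyl group and C4, and C4 holds a second doubly bonded nitrogen. On the right, N8 and its methyl group stand on C4, and C4 keeps its nitrogen. C3 keeps its methyl group and stays on C1, and C1 keeps its nitrogen. So one molecule comes apart into two. At the saddle point, the reacting atoms N8, C1, C3 and C4 form a ring of four atoms.

We optimise the saddle point and the minima on both sides at B3LYP-D3(BJ)/def2-SVP in the gas phase, and every other level we consider is a single point on those structures. How high does this saddle point stand? How much does that height differ from level to level? And what becomes of the energy between the two ends of the path? Barriers are counted from the minimum at the reactant end of the path; unless something else is named they are given in electronic energy, in the gas phase, at B3LYP-D3(BJ)/def2-SVP.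

Let us take the shifts one level at a time, starting with the basis set of the optimisation: going from B3LYP-D3(BJ)/def2-SVP to B3LYP/def2-SVP//B3LYP-D3(BJ)/def2-SVP, in electronic energy in the gas phase, moves the barrier, counted from the minimum at the reactant end of the path, by 0.4 kcal/mol, which counts as about the same. Now we change functional and basis set in one move: going from B3LYP-D3(BJ)/def2-SVP to M06-2X/def2-TZVP//B3LYP-D3(BJ)/def2-SVP, in electronic energy in the gas phase, lowers the barrier, counted from the minimum at the reactant end of the path, by 1.4 kcal/mol. Then we write up another functional on that second basis set: going from B3LYP-D3(BJ)/def2-SVP to ωB97M-V/def2-TZVP//B3LYP-D3(BJ)/def2-SVP, in electronic energy in the gas phase, moves the barrier, counted from the minimum at the reactant end of the path, by 0.2 kcal/mol, which counts as about the same.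

With those shifts on the board, we can turn to the heights themselves. The optimisation level assigns this step a 73.2 kcal/mol barrier in electronic energy above the minimum at the reactant end of the path at B3LYP-D3(BJ)/def2-SVP in the gas phase. The single point on the original basis set gives a 73.6 kcal/mol barrier in electronic energy above the minimum at the reactant end of the path at B3LYP/def2-SVP//B3LYP-D3(BJ)/def2-SVP in the gas phase. Our next entry on the board is a 71.9 kcal/mol barrier in electronic energy above the minimum at the reactant end of the path at M06-2X/def2-TZVP//B3LYP-D3(BJ)/def2-SVP in the gas phase. The column closes with a 73.0 kcal/mol barrier in electronic energy above the minimum at the reactant end of the path at ωB97M-V/def2-TZVP//B3LYP-D3(BJ)/def2-SVP in the gas phase.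

Now we leave the saddle point and look at the two ends of the path, going through the levels in the same order. The optimisation level has a reaction energy in electronic energy between the minima at the two ends of the path at B3LYP-D3(BJ)/def2-SVP in the gas phase that comes to 27.2 kcal/mol. The computed entry beside it is a reaction energy in electronic energy between the minima at the two ends of the path at B3LYP/def2-SVP//B3LYP-D3(BJ)/def2-SVP in the gas phase that comes to 24.6 kcal/mol. Under that we write a reaction energy in electronic energy between the minima at the two ends of the path at M06-2X/def2-TZVP//B3LYP-D3(BJ)/def2-SVP in the gas phase that comes to 27.7 kcal/mol. Our final entry is a reaction energy in electronic energy between the minima at the two ends of the path at ωB97M-V/def2-TZVP//B3LYP-D3(BJ)/def2-SVP in the gas phase that comes to 28.9 kcal/mol.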